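Start with the groups, and read them straight off the drawing: `CC(=O)c1cccc[c:7]1[O:1]/[C:3](C)=[N:2]/C>>CC(=O)c1cccc[c:7]1[N:2](C)[C:3](C)=[O:1]`. The step drawn here, read from left to right, is a Chapman rearrangement. What do you find on the left? You find a benzene ring with two neighbouring substituents. One ring carbon carries an acetyl group, and its neighbour, C7, carries O1. That oxygen links the ring to C3, which bears a methyl group and stands in a double bond to N2. N2 bears a methyl group of its own and has no bond to the ring. Notice the row of atoms this gives you: C7, O1, C3, N2. Its two ends, C7 and N2, are the atoms that become bonded.

Which bonds change? One bond forms and one breaks: C7-N2 forms, and C7-O1 breaks. C7 holds oxygen on the left and nitrogen on the right. And what about the carbon in the middle of the row? O1-C3 rises to a double bond, and C3-N2 drops to a single bond. What does the acetyl group do? As drawn, it carries no label, its bonds are unchanged, and it stays on the ring carbon next to C7. No atom enters or leaves: reactant and product are isomers. The product, `CC(=O)c1cccc[c:7]1[N:2](C)[C:3](C)=[O:1]`, is a tertiary amide: N2 now bears the ring, its methyl group and C3, and O1 is bonded to C3 alone.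

Both barriers are electronic energies in the gas phase, counted from the reactant at its lowest located minimum, on geometries from B3LYP-D3(BJ)/def2-SVP. From B3LYP/def2-SVP to B3LYP-D3(BJ)/def2-SVP this step's barrier goes from 32.9 kcal/mol to 32.3 kcal/mol: by -0.6 kcal/mol. Among the 117 steps of its class computed alike the median move is -0.3 kcal/mol; between -1.6 kcal/mol and +0.2 kcal/mol lie eight of ten: this step lies inside that span. A small median move, -0.3 kcal/mol: what counts on a next step of this class computed alike is the allowance, 1.3 kcal/mol around the barrier at B3LYP/def2-SVP with the median added: it held in eight of ten or more of these steps. For this step the sum is 32.6 kcal/mol and the barrier at B3LYP-D3(BJ)/def2-SVP 32.3 kcal/mol: 0.3 kcal/mol apart, within the allowance; taken as it is, the barrier at B3LYP/def2-SVP misses that at B3LYP-D3(BJ)/def2-SVP by 0.6 kcal/mol; this step is itself among the 117 steps counted.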